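The reactant `C1=C[C@@H](c2ccccn2)S1` joins two rings by a single bond: a pyridine ring and a four-membered ring that holds one sulfur atom. The labels appear in the reaction as drawn: `c1ccc([C@@H:5]2[CH:9]=[CH:7][S:1]2)nc1>>c1ccc(/[CH:5]=[CH:9]/[CH:7]=[S:1])nc1`. The pyridine ring sits on C5 through the carbon next to its nitrogen, and C5 also carries one hydrogen, S1 and C9. The pyridine nitrogen is bonded to neither S1 nor C5 nor any other atom of the small ring. S1 is the only heteroatom in the small ring, and it is bonded to C5 on one side and to C7 on the other. C9 and C7 share the ring's double bond, and each of them carries one hydrogen.

As drawn, from left to right, this step is a four-electron ring opening of a 2H-thiete.

Reading the two sides against each other, S1-C5 breaks, so the small ring is gone on the right and an open chain stands in its place. In that chain, C9-C5 rises to a double bond, C7-C9 drops to a single bond and S1-C7 rises to a double bond. The pyridine ring stays on C5 on both sides, and S1 ends up as the terminal atom of the chain, bonded to C7 alone.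

What the drawing leaves open is the energy along the way from left to right, and that calls for two conventions. Here energies are given in electronic energy at B3LYP-D3(BJ)/def2-SVP in the gas phase and a barrier is counted from the minimum at the reactant end of the path, unless something else is named. Also, by bond order is meant the Wiberg bond order in the IAO basis, by charge the IAO charge.

Along the path, the bond to watch is S1-C5: 26% of the way along the stretch of the path in which the bonds change, the electronic energy at B3LYP-D3(BJ)/def2-SVP in the gas phase lies 11.5 kcal/mol above the minimum at the reactant end of the path; S1-C5 measures 2.23 Å (bond order 0.81).

Where does the transition state lie? The transition state lies at 57% of the stretch of the path in which the bonds change. The path has a single stage.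

How high is the barrier? The calculation has a barrier that comes to 15.7 kcal/mol above the minimum at the reactant end of the path, in electronic energy at B3LYP-D3(BJ)/def2-SVP in the gas phase. Beside it stands a barrier that comes to 23.1 kcal/mol above the minimum at the reactant end of the path, in electronic energy at ωB97M-V/def2-TZVP//B3LYP-D3(BJ)/def2-SVP in the gas phase.

How far has the bond change come at the transition state? Judged by how far the bond change has come at the transition state, 48% (under 40% early, over 60% late), the transition state is central; the per cent of the stretch says where it lies on the way, which is another measure.

And where along the stretch does S1-C5 stand at the middle of its change? S1-C5 is half changed at 58% of the stretch of the path in which the bonds change.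

The atoms to look at next are again S1 and C5: 74% of the way along the stretch of the path in which the bonds change, the electronic energy at B3LYP-D3(BJ)/def2-SVP in the gas phase lies 13.7 kcal/mol above the minimum at the reactant end of the path; S1-C5 measures 2.58 Å (bond order 0.34).

The path goes on beyond the point at 74% of that stretch: the energy there is still 28.5 kcal/mol above the minimum at the product end of the path. The step carries a reaction energy of -14.8 kcal/mol between the minima at the two ends of the path, in electronic energy at B3LYP-D3(BJ)/def2-SVP in the gas phase. With the geometries unchanged, a better level, ωB97M-V/def2-TZVP, gives this step a reaction energy of -6.7 kcal/mol.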